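Read as drawn, the step joins two molecules that each hold a five-membered ring with one oxygen. In `Cl[c:5]1o[cH:7][cH:1][cH:8]1` the ring carbon C5 bears chlorine and sits next to the ring oxygen, as does the unsubstituted C7 on the other side. In `O=C/[CH:3]=[CH:6]/c1ccco1` the alkene carbon C3 carries the aldehyde group and C6 carries a furyl ring. C5-C3 forms and C7-C6 forms. C8-C1 rises to a double bond, while C3-C6, C5-C8 and C7-C1 drop to single bonds. The product `O=C[C@@H:3]1[C@@H:6](c2ccco2)[C@@H:7]2[CH:1]=[CH:8][C@@:5]1(Cl)O2` keeps the former ring oxygen as a one-atom bridge between C5 and C7. The reacting atoms form a ring of six atoms at the transition state, whose shape is endo, with the aldehyde's carbonyl group s-cis to the reacting C3-C6 double bond.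

The forecaster reasoned that bending the cyclic diene toward the adduct would be costly. It reasoned that chlorine on C5 should weaken the flow of electrons toward the alkene partner. The forecaster thought that substituents on both alkene carbons, and conjugation given up on both sides of the alkene, should add to the climb. For the reaction energy, the forecaster argued that the same losses would eat into the gain from two new single bonds.

For the energies a convention is needed: the level is ωB97M-V/def2-TZVP//B3LYP-D3(BJ)/def2-SVP in the gas phase and the energies are given in electronic energy, unless something else is named; a barrier is counted from the separated molecules. The saddle point stands as a 20.0 kcal/mol barrier in electronic energy above the separated molecules at ωB97M-V/def2-TZVP//B3LYP-D3(BJ)/def2-SVP in the gas phase. On the height of the climb, the blind forecast of 26.0 kcal/mol for the barrier in electronic energy above the separated molecules at ωB97M-V/def2-TZVP//B3LYP-D3(BJ)/def2-SVP in the gas phase was 6.0 kcal/mol too high. The two sides are separated by a reaction energy of -10.1 kcal/mol in electronic energy between the separate, relaxed molecules of the two sides at ωB97M-V/def2-TZVP//B3LYP-D3(BJ)/def2-SVP in the gas phase. The blind forecast of -9.0 kcal/mol for the reaction energy in electronic energy between the separate, relaxed molecules of the two sides at ωB97M-V/def2-TZVP//B3LYP-D3(BJ)/def2-SVP in the gas phase was 1.1 kcal/mol too high, which counts as a hit.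

The same saddle point can be quoted in other kinds of energy. As a next stage, going from electronic energy to electronic energy with zero-point energy at B3LYP-D3(BJ)/def2-SVP in the gas phase moves the barrier, counted from the separated molecules, by 0.9 kcal/mol, which counts as about the same. The enthalpy of activation is the difference in heat content between the saddle point and its starting point, thermal terms included. For this stage, going from electronic energy to enthalpy at B3LYP-D3(BJ)/def2-SVP in the gas phase moves the barrier, counted from the separated molecules, by 0.4 kcal/mol, which counts as about the same. Beyond that comes a 33.9 kcal/mol barrier in free energy (harmonic, 1 atm) above the separated molecules at ωB97M-V/def2-TZVP//B3LYP-D3(BJ)/def2-SVP in the gas phase. With the other treatment of the low modes the calculation has a 34.9 kcal/mol barrier in free energy (low modes after Grimme, 1 atm) above the separated molecules at ωB97M-V/def2-TZVP//B3LYP-D3(BJ)/def2-SVP in the gas phase. Changing the standard state leads to a 32.0 kcal/mol barrier in free energy (harmonic, 1 M) above the separated molecules at ωB97M-V/def2-TZVP//B3LYP-D3(BJ)/def2-SVP in the gas phase.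

There remains the level of theory: keeping the structures of the saddle point and of the minima on both sides as B3LYP-D3(BJ)/def2-SVP gave them, the barrier in electronic energy above the separated molecules in the gas phase is 18.1 kcal/mol at B3LYP-D3(BJ)/def2-SVP, 28.6 kcal/mol at B3LYP/6-31G(d), 22.9 kcal/mol at B3LYP-D3(BJ)/def2-TZVP, 23.6 kcal/mol at ωB97X-D/def2-TZVP and 20.0 kcal/mol at ωB97M-V/def2-TZVP.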